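Take the drawing as it stands: `COC[C:5](=[N:7]\C)/[CH:8]=[C:1](/C)[CH3:4]>>COC/[C:5]([NH:7]C)=[CH:8]/[C:1](C)=[CH2:4]`. C5 carries a methoxymethyl group and is double-bonded to N7, which carries a methyl group. C5 is also joined to C8, which carries one hydrogen and is double-bonded to C1. C1 bears two methyl groups on the left of the arrow, and C4 is the carbon of one of them. H4 sits on C4 on the left and on N7 on the right. So the H4-N7 bond forms and the H4-C4 bond breaks. On the way, C4-C1 and C8-C5 each rise to a double bond, while C1-C8 and C5-N7 each drop to a single bond.

The step drawn here, read from left to right, is a [1,5] sigmatropic shift of hydrogen from a methyl group, cis to the imine carbon and facing the lone pair of nitrogen, to the nitrogen of a 1-azadiene, giving a dienamine.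

From these structures one would expect the hydrogen to move in one smooth event. The forecaster pictured a single passage through one saddle, with no intermediate and no distinct second phase. The forecaster reasoned that the loss of H4 from C4 and its arrival on N7 would run in step, with neither clearly preceding the other. The forecaster expected a small overall energy change, so the transition state should sit near the middle of the path. The forecaster argued that partial loss of conjugation at the saddle would add to the barrier.

Now to the calculation. The setting, unless another is named: electronic energy, B3LYP-D3(BJ)/def2-SVP, the gas phase, with a barrier measured from the minimum at the reactant end of the path. By bond order is meant the Wiberg bond order in the IAO basis.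

Where does H4 stand between C4 and N7 on the climb? 23% of the way along the stretch of the path in which the bonds change, the electronic energy at B3LYP-D3(BJ)/def2-SVP in the gas phase lies 13.2 kcal/mol above the minimum at the reactant end of the path; H4-N7 measures 1.69 Å (bond order 0.12), H4-C4 measures 1.12 Å (0.80).

And the transition state: where on this stretch does it lie? 44% of the stretch of the path in which the bonds change lies before the transition state. The blind forecast that the transition state would be central holds: judged by how far the bond changes have come at the transition state, 50% on average (under 40% early, over 60% late), the transition state is central; the per cent of the stretch says where it lies on the way, which is another measure.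

How high is the saddle? The calculation offers a barrier of 26.6 kcal/mol at ωB97M-V/def2-TZVP//B3LYP-D3(BJ)/def2-SVP in the gas phase, in electronic energy, above the minimum at the reactant end of the path. Beside it stands a barrier of 22.3 kcal/mol at B3LYP-D3(BJ)/def2-SVP in the gas phase, in electronic energy, above the minimum at the reactant end of the path. The blind forecast of 32.0 kcal/mol for the barrier in electronic energy above the minimum at the reactant end of the path at B3LYP-D3(BJ)/def2-SVP in the gas phase came out 9.7 kcal/mol too high.

Do the two bonds at H4 change together, or one after the other? The blind forecast that the two bonds would change together along the path is left without a verdict here. At the saddle, at the transition state, H4-C4 and H4-N7 are about equally far along.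

How many stages does the path run in? The blind forecast that the path would run in one stage holds: along the path the bonds change in one stage.

How firmly does the former H4 sit on N7 at the close of the stretch, and what is left of its tie to C4? 100% of the way along the stretch of the path in which the bonds change, the electronic energy at B3LYP-D3(BJ)/def2-SVP in the gas phase lies 5.9 kcal/mol above the minimum at the reactant end of the path; H4-N7 measures 1.02 Å (bond order 0.83), H4-C4 measures 1.93 Å (0.06).

From the point at 100% of that stretch the energy has 6.8 kcal/mol yet to fall to the minimum at the product end of the path. The calculation gives a -0.9 kcal/mol reaction energy at B3LYP-D3(BJ)/def2-SVP in the gas phase, in electronic energy, between the minima at the two ends of the path.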